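Two bonds have to be made in `O=C1CC[N+:6](=[CH2:8])[N-:2]1.CO[C:7]#[CH:5]>>CO[C:7]1=[CH:5][N:2]2C(=O)CC[N:6]2[CH2:8]1`, C8-C7 and N2-C5, while C8-N6 drops to a single bond and C7-C5 drops to a double bond. The step drawn here, read from left to right, is a 1,3-dipolar cycloaddition of an azomethine imine to an alkyne. The azomethine imine is a five-membered ring of N2, N6, two methylene carbons and a carbonyl carbon. N2 carries the formal negative charge and is bonded to the carbonyl carbon and to N6. N6 carries the formal positive charge and holds C8, an exocyclic methylene, by a double bond. The alkyne is methoxyacetylene: C7 bears the methoxy group, and C5 bears the terminal hydrogen. C8-C7 joins the methylene end to the methoxy-bearing carbon, and N2-C5 joins the negatively charged nitrogen to the terminal carbon. New in the product is a second five-membered ring of N2, C5, C7, C8 and N6, which shares the nitrogen-nitrogen bond with the original ring. Both formal charges are gone, C8 is a ring methylene, and C5 bears N2 and its hydrogen. Electronic energies in the gas phase, barriers from the separated molecules; both levels on geometries from B3LYP-D3(BJ)/def2-SVP. 11.2 kcal/mol at M06-2X/def2-TZVP, 9.9 kcal/mol at ωB97M-V/def2-TZVP: this step's barrier moves by -1.3 kcal/mol between the two. Computed alike, 392 steps of its class show a median move of -1.1 kcal/mol; eight of ten moves range from -1.6 kcal/mol to -0.5 kcal/mol: this step lies inside that span. For a next step computed alike, put the ωB97M-V/def2-TZVP barrier at the M06-2X/def2-TZVP barrier plus the class's median, allowance 0.6 kcal/mol: it held in eight of ten or more of these steps. Before anything is added, this step's two barriers stand 1.3 kcal/mol apart; the sum with the median is 10.1 kcal/mol, 0.2 kcal/mol the distance left: within the allowance. This step is one of the 392 steps counted.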